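`C[C:1]#[N+:3][O-:8].C/[CH:7]=[CH:9]/C=O`

The ring of atoms in which the bonds change has five members: C1, N3 and O8 from one molecule, C7 and C9 from the other. The whole reaction, with these labels on the reacting atoms, is `C[C:1]#[N+:3][O-:8].C/[CH:7]=[CH:9]/C=O>>C[C:1]1=[N:3][O:8][C@H:7](C)[C@H:9]1C=O`.

The three-atom partner is `C[C:1]#[N+:3][O-:8]`, an unbranched chain. C1 is joined to N3 by a triple bond, N3 carries a formal positive charge, and O8, singly bonded to N3, carries a formal negative charge. The one substituent in this chain is the methyl group on C1.

The second molecule is `C/[CH:7]=[CH:9]/C=O`, an unsaturated aldehyde with a double bond between C7 and C9. C7 bears a methyl group and one hydrogen. C9 bears the aldehyde group and one hydrogen, and the carbon of that group is bonded directly to C9. As drawn, the methyl group and the aldehyde group stand trans across the double bond.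

Two bonds form in this step. C1-C9 forms between the methyl-bearing carbon of the chain and the aldehyde-bearing carbon of the alkene, and O8-C7 forms between the terminal oxygen and the methyl-bearing carbon of the alkene. C9-C7 drops to a single bond, and C1-N3 drops to a double bond. The formal charges on N3 and O8 are absent from the drawn product.

That product is `C[C:1]1=[N:3][O:8][C@H:7](C)[C@H:9]1C=O`, a neutral ring of five atoms in which oxygen and nitrogen are neighbours. C1 keeps its methyl group and is doubly bonded to N3. C7, the ring neighbour of O8, keeps its methyl group and its hydrogen. C9, which lies between C1 and C7, keeps its hydrogen and the aldehyde group, which stays outside the ring with its carbon-oxygen double bond as drawn in the reactant. C7 and C9 are both drawn as stereocentres.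

As drawn, this reaction is a 1,3-dipolar cycloaddition of a nitrile oxide to an alkene; a card of that class is counted over 30 such reactions that we have computed ourselves, each with a path that joins its two ends; all of them pair a nitrile oxide with an (E)-1,2-disubstituted alkene, come from parent structures in which the group on the nitrile oxide's carbon and the (E) group across the double bond from the methyl group are varied, and have 9 to 11 non-hydrogen atoms in all. The level is ωB97M-V/def2-TZVP//B3LYP-D3(BJ)/def2-SVP in the gas phase, the energies are electronic, and a barrier counts from the separated molecules. Eight of ten barriers of the card lie between 8.8 kcal/mol and 14.7 kcal/mol; the median is 11.7 kcal/mol. As an estimate for a member left out, the median of the others has a mean absolute error of 2.4 kcal/mol; for 43% of the members it lies within two kcal/mol. This reaction's own estimate, made without it, is 11.9 kcal/mol. Computed for this reaction itself, the barrier is 9.7 kcal/mol. This barrier lies inside the span in which eight of ten of the card's barriers lie. The estimate is 2.2 kcal/mol too high; this miss is about as large as the card's mean error, 2.4 kcal/mol. At the saddle point, C1-C9: between 2.12 Å and 2.23 Å in eight of ten of the card's reactions, 2.19 Å by the card's estimate, 2.22 Å in the calculation; O8-C7: between 2.19 Å and 2.61 Å in eight of ten of the card's reactions, 2.39 Å by the card's estimate, 2.17 Å in the calculation. The saddle point is early, judged by how far the bond changes have come.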